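`Fc1ccc([N:1]=[N+:3]=[N-:2])cc1.CCO[C:7]#[CH:8]>>CCO[c:7]1[n:1](-c2ccc(F)cc2)[n:3][n:2][cH:8]1`

`Fc1ccc([N:1]=[N+:3]=[N-:2])cc1.COC[C:7]#[CH:8]>>COC[c:7]1[n:1](-c2ccc(F)cc2)[n:3][n:2][cH:8]1`

The two reactions shown share their class: either one, taken from left to right as drawn, is a 1,3-dipolar cycloaddition of an azide to an alkyne.

Both members start from one and the same aryl azide, a chain of three nitrogens with N1 on the fluorophenyl ring, N3 in the middle and N2 at the free end. On the left-hand side of each member this azide stands beside a terminal alkyne, with C7 triple-bonded to C8 and a hydrogen on C8. On the right-hand side of each stands a single molecule, a five-membered ring made up of N1, N3, N2, C8 and C7. Two bonds are new there in both members: N1-C7 forms and N2-C8 forms, and the ring is closed. The triple bond between C7 and C8 is gone, and the open azide chain is gone as well, its three nitrogens now being ring atoms.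

The one thing changed from member to member is the group on C7, itself an atom whose bonds change. The group has that place on both sides: on the alkyne carbon at the left, and at the right on the ring carbon bonded to N1, next to the nitrogen with the fluorophenyl ring. In the ethoxy member an oxygen is bonded directly to C7, and that oxygen bears an ethyl group. In the methoxymethyl member a methylene carbon stands between C7 and the oxygen, and that oxygen bears a methyl group.

The same structures, those optimised at B3LYP-D3(BJ)/def2-SVP, are used at both levels; one definition serves both members: right-hand side less left-hand side, taken between the separate, relaxed molecules of the two sides; lower means further towards the negative; at 1.0 kcal/mol or less apart, two reaction energies are too close to call; neither the kind of energy nor the medium changes: each number is an electronic reaction energy in the gas phase.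

At B3LYP/def2-SVP, -71.3 kcal/mol is computed as the reaction energy of the ethoxy member, -67.2 kcal/mol as that of the methoxymethyl member: the ethoxy member is lower in reaction energy by 4.1 kcal/mol.

For the reaction energy at B3LYP-D3(BJ)/def2-SVP the calculation returns -77.1 kcal/mol for the ethoxy member and -74.7 kcal/mol for the methoxymethyl member; the difference comes to 2.4 kcal/mol, and the lower value belongs to the ethoxy member.

The difference, the methoxymethyl member's reaction energy less the ethoxy member's, is what a formal exchange would cost or give: the methoxymethyl member's reaction forwards together with the ethoxy member's backwards.

The ethoxy member's reaction energy shifts by -5.8 kcal/mol between B3LYP/def2-SVP and B3LYP-D3(BJ)/def2-SVP; the methoxymethyl member's shifts by -7.5 kcal/mol; the difference was +4.1 kcal/mol and becomes +2.4 kcal/mol: a change of 1.7 kcal/mol.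

From 327 reactions of this class 420 pairs were formed and counted: the median sizes are 6.4 kcal/mol for the shift of a reaction energy and 0.5 kcal/mol for the change of a difference; in eight pairs out of ten the change stays at 1.0 kcal/mol or less; a lower member is named at B3LYP/def2-SVP in 267 pairs; at B3LYP-D3(BJ)/def2-SVP that member stays lower in 229, gives way in 3, and the call is too close in 35; this pair is part of that count.

If a further pair from the class is to be judged, the difference at B3LYP/def2-SVP serves as the estimate at B3LYP-D3(BJ)/def2-SVP, to within 1.0 kcal/mol eight times out of ten; in 229 of the 267 ranked pairs the lower member stays the same; single reaction energies are shifted at least twice as much, 6.4 kcal/mol against 0.5 kcal/mol in the median; agreement between the two settings is counted; the accuracy of either level is a separate matter.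

Held against that rule, this pair's difference changes by 1.7 kcal/mol, outside the rule's 1.0 kcal/mol; at B3LYP/def2-SVP as at B3LYP-D3(BJ)/def2-SVP, the lower reaction energy belongs to the ethoxy member.

How often such an estimate holds was counted on some computed cases of the class; for further cases it may hold less often.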